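`CC[C:2](=[O:7])[C:1]1=[C:8]([CH3:6])CCCC1`

A: The two reactants differ in one group. C2, the carbonyl carbon, carries an ethyl group in `CC[C:2](=[O:7])[C:1]1=[C:8]([CH3:6])CCCC1` and a hydrogen in `C1CC[C:1]([CH:2]=[O:7])=[C:8]([CH3:6])C1`. Both reactants have a ring of six carbons.

B: And the step itself?

A: In the ethyl member it is drawn as `CC[C:2](=[O:7])[C:1]1=[C:8]([CH3:6])CCCC1>>CC/[C:2]([OH:7])=[C:1]1\CCCC[C:8]1=[CH2:6]`. The hydrogen member has the same labels on its reacting atoms: `C1CC[C:1]([CH:2]=[O:7])=[C:8]([CH3:6])C1>>C1CC/[C:1](=[CH:2]/[OH:7])[C:8](=[CH2:6])C1`. H6 moves from the methyl carbon C6 to the carbonyl oxygen O7. H6-C6 breaks and H6-O7 forms. C6-C8 rises to a double bond and C1-C2 rises to a double bond, while C8-C1 drops to a single bond and C2-O7 drops to a single bond.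

B: Where does the changed group stand relative to all that?

A: On C2, which is an end of neither H6-C6 nor H6-O7. C2 stands next to O7, the atom that takes up H6. C6 is further off, across C1 and C8.

B: Then two questions are open. What happens to the barrier from one member to the other? And what do the two transition states look like?

A: For the energies, unless the sentence names something else, read every energy as electronic energy at ωB97M-V/def2-TZVP on geometries from B3LYP-D3(BJ)/def2-SVP in the gas phase and every barrier as measured from the reactant at its lowest located minimum. Across the pair, from the hydrogen member to the ethyl member the barrier in electronic energy above the reactant at its lowest located minimum at ωB97M-V/def2-TZVP//B3LYP-D3(BJ)/def2-SVP in the gas phase goes down by 1.9 kcal/mol, from 33.2 kcal/mol to 31.3 kcal/mol.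

B: Now the transition states. For what comes next, charges are IAO charges and bond orders are Wiberg bond orders in the IAO basis, at B3LYP-D3(BJ)/def2-SVP. O7 stands next to the changed carbon, so H6-O7 is the bond to ask about, then H6-C6. Which of the two has come further in each member?

A: At the transition state of the ethyl member, H6-C6 and H6-O7 are about equally far along. Turning to the other member, at the transition state of the hydrogen member, H6-C6 and H6-O7 are about equally far along.

B: Where do they stand on the path?

A: The transition state is central in both members.

B: What about the charges on the reacting atoms, and how evenly the bonds change?

A: The two members are about the same in the mean share of their change in bond order that the two forming and breaking bonds have made, the charge on H6, the charge on C6, the charge on O7 and the synchronicity, all at the transition state.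

B: Where does the step end in each member?

A: The reaction energy in electronic energy between the reactant and the product, each at its lowest located minimum at ωB97M-V/def2-TZVP//B3LYP-D3(BJ)/def2-SVP in the gas phase for the ethyl member, 11.1 kcal/mol, is lower than that for the hydrogen member, 14.9 kcal/mol.

B: And the second pair of barriers from the calculation?

A: The barrier in electronic energy above the reactant at its lowest located minimum at B3LYP-D3(BJ)/def2-SVP in the gas phase for the hydrogen member, 30.2 kcal/mol, is higher than that for the ethyl member, 28.2 kcal/mol.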